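The question is what exchanging the methoxy group of `COc1cc[c:5](-[c:3]2[n:4][o:2][c:7](=O)[o:8]2)o1` for the trifluoromethyl group of `O=c1onc(-c2ccc(C(F)(F)F)o2)o1` does to the step that expels carbon dioxide and leaves an isocyanate on the furan.

Each reactant carries a furan joined through one of its ring carbons to a five-membered ring that holds one nitrogen and two oxygens. That furan carbon is C5, and the carbon it is bonded to in the second ring is C3. C3 is also bonded to N4 and O8, while O2 and C7 complete the ring, and C7 carries the carbonyl oxygen. The step is `COc1cc[c:5](-[c:3]2[n:4][o:2][c:7](=O)[o:8]2)o1>>COc1cc[c:5]([N:4]=[C:3]=[O:8])o1.O=[C:7]=[O:2]`. In it C5-N4 forms, while C5-C3, N4-O2 and C7-O8 break. The changed group sits on none of these atoms and next to none of them: it stands on the furan carbon that shares the ring oxygen with C5.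

The forecaster pictured C5 carrying partial positive character as it shifted onto an electron-deficient nitrogen. The forecaster reasoned that the methoxy group would stabilise that character through the furan ring. The trifluoromethyl group would leave it less well accommodated. The forecaster concluded that the methoxy member would have the lower barrier, and it guessed a size for the gap.

What follows is electronic energy at ωB97M-V/def2-TZVP on geometries from B3LYP-D3(BJ)/def2-SVP in the gas phase wherever nothing else is named, with each barrier counted from the reactant at its lowest located minimum. The blind forecast that the methoxy member would have the lower barrier holds: the barrier in electronic energy above the reactant at its lowest located minimum at ωB97M-V/def2-TZVP//B3LYP-D3(BJ)/def2-SVP in the gas phase for the methoxy member, 42.2 kcal/mol, is lower than that for the trifluoromethyl member, 43.6 kcal/mol. As to the size of that gap, the blind forecast of 3.0 kcal/mol for the gap by which the methoxy member would lie below the other, both barriers taken in electronic energy above the reactant at its lowest located minimum at ωB97M-V/def2-TZVP//B3LYP-D3(BJ)/def2-SVP in the gas phase, came out 1.6 kcal/mol too large, which counts as a hit. In the calculation, the barrier in electronic energy above the reactant at its lowest located minimum at ωB97M-V/def2-TZVP//B3LYP-D3(BJ)/def2-SVP in the gas phase of the methoxy member lies 1.4 kcal/mol below that of the trifluoromethyl member.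

Now the transition states, bond by bond. By bond order is meant the Wiberg bond order in the IAO basis, by charge the IAO charge, at B3LYP-D3(BJ)/def2-SVP. The transition state is central in both members.

The changed group is on the furan, and C5 is the furan atom that takes up the new bond to N4. For C5-N4, C5-N4 at the transition state of the methoxy member, 2.06 Å, is shorter than that bond at the transition state of the trifluoromethyl member, 2.11 Å. On C5 itself, the charge on C5 at the transition state of the trifluoromethyl member, 0.17 e, is more positive than that at the transition state of the methoxy member, 0.14 e. Next comes C5-C3, with two charges beside it: the two members are about the same in the C5-C3 distance, the charge on C3 and the charge on N4, all at the transition state.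

The ring bonds are the next question. For N4-O2, N4-O2 at the transition state of the trifluoromethyl member, 1.90 Å, is shorter than that bond at the transition state of the methoxy member, 1.97 Å. Set against the forming bond, at the transition state of the methoxy member, N4-O2 is further along than C5-N4, and at the transition state of the trifluoromethyl member, N4-O2 is further along than C5-N4. For C7-O8, C7-O8 at the transition state of the methoxy member, 1.86 Å, is shorter than that bond at the transition state of the trifluoromethyl member, 2.12 Å. At its two ends, the charge on C7 at the transition state of the trifluoromethyl member, 0.68 e, is more positive than that at the transition state of the methoxy member, 0.65 e, and the charge on O8 at the transition state of the methoxy member, -0.42 e, is more positive than that at the transition state of the trifluoromethyl member, -0.46 e. The methoxy member sets this bond beside N4-O2: at the transition state of the methoxy member, N4-O2 and C7-O8 are about equally far along. Set against C5-C3, at the transition state of the methoxy member, C7-O8 is further along than C5-C3, and at the transition state of the trifluoromethyl member, C7-O8 is further along than C5-C3.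

For the end of the step, the reaction energy in electronic energy between the separate, relaxed molecules of the two sides at ωB97M-V/def2-TZVP//B3LYP-D3(BJ)/def2-SVP in the gas phase for the methoxy member, -38.4 kcal/mol, is higher than that for the trifluoromethyl member, -42.4 kcal/mol.

O2 parts from N4 and ends up in carbon dioxide. The charge on O2 at the transition state of the methoxy member, -0.35 e, is more negative than that at the transition state of the trifluoromethyl member, -0.29 e. Does the charge on O2 go along with the barrier here? In this pair the lower barrier in electronic energy above the reactant at its lowest located minimum at ωB97M-V/def2-TZVP//B3LYP-D3(BJ)/def2-SVP in the gas phase goes with the more negative charge on O2 at the transition state.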